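Let us put the two molecules on the board, `[CH2:9]=[N+:1]=[C-:6]C` and `[CH3:3]O`, and begin where somebody with only these drawings would begin. The forecaster thought of the formally negative carbon C6 as something like a carbene centre. It reasoned that this carbon would approach C3-H3 from the side. The forecaster pictured the electrons of that bond being drawn toward the new bond to C6, while the hydrogen would be handed across the three-atom unit to C9.

On the cost of all this the forecaster argued from what has to be given up. It reasoned that the hydroxyl group on C3 would weaken the neighbouring bond to hydrogen only slightly. In the forecaster's view a strong sigma bond would have to break while the framework of the dipole rearranges, and the hydrogen would have to travel to a carbon two atoms away from the attacking one. The forecaster concluded that the climb should be that of a demanding insertion and not that of an easy cycloaddition.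

For the geometry, the forecaster expected the new carbon-carbon contact to be still long at the saddle point, since it thought that carbon-carbon bond making would trail in an insertion of this kind. It expected the bond from C3 to the hydrogen to be appreciably stretched, with the hydrogen roughly midway on its journey. The forecaster judged that breaking would be about midway and making would be incomplete, so it guessed a central transition state.

Now we go through the same questions with the calculation at hand. For names, partner A is `[CH2:9]=[N+:1]=[C-:6]C`, which bears N1, C6 and C9, and partner B is `[CH3:3]O`, which bears C3 and H3. As drawn, C3-C6 forms, C9-H3 forms and C3-H3 breaks, and the reacting atoms C3, H3, C9, N1 and C6 close a ring of five atoms at the transition state. On the course of the reaction, the path runs in one stage.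

We start with the carbon-carbon contact. The optimised saddle point has C3-C6 measuring 2.39 Å at the transition state, against C3-C6 measuring 1.53 Å at the product end of the path. On that distance, the blind forecast of 2.25 Å for C3-C6 at the transition state was 0.14 Å too short, which counts as a hit.

Next we look at the hydrogen between its two carbons. It starts from C3-H3 measuring 1.11 Å at the reactant end of the path, and the saddle point shows C3-H3 measuring 1.40 Å at the transition state. The forecast of 1.38 Å for C3-H3 was 0.02 Å too short, which counts as a hit. On the other side of the hydrogen we find C9-H3 measuring 1.44 Å. What moves along the reaction coordinate there? The structure carries a single imaginary frequency of 1532i cm-1; in that mode C3-H3 makes up 53% of the stretching of the three forming and breaking bonds in the imaginary mode, and C9-H3 makes up 47% of the stretching of the three forming and breaking bonds in the imaginary mode.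

How high does this saddle point stand? A word on conventions before we write an energy on the board: energies are given in electronic energy at M06-2X/def2-TZVP//B3LYP-D3(BJ)/def2-SVP in the gas phase, unless something else is named, and a barrier is counted from the complex of the two partners. From the calculation we get a barrier of 45.0 kcal/mol in electronic energy above the complex of the two partners at M06-2X/def2-TZVP//B3LYP-D3(BJ)/def2-SVP in the gas phase. Against that number, the blind forecast of 38.0 kcal/mol for the barrier in electronic energy above the complex of the two partners at M06-2X/def2-TZVP//B3LYP-D3(BJ)/def2-SVP in the gas phase was 7.0 kcal/mol too low. Beyond the saddle point, the calculation reports a reaction energy in electronic energy between the minima at the two ends of the path at M06-2X/def2-TZVP//B3LYP-D3(BJ)/def2-SVP in the gas phase that comes to -47.2 kcal/mol.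

What remains is how far the bonds have come at the top, and for that we need one more convention: by bond order is meant the Wiberg bond order in the IAO basis, by charge the IAO charge, at B3LYP-D3(BJ)/def2-SVP. Bond by bond, C3-C6 has covered 30% of the way to its product bond order at the transition state, C9-H3 has covered 47% of the way to its product bond order, and C3-H3 has covered 46% of the way to its product bond order. Over the whole set, the three forming and breaking bonds have made 41% of their change in bond order on average. As to where the saddle point lies along the path, the blind forecast that the transition state would be central holds: this is a central transition state.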